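What happens between this imine and vinylamine, bond by bond, and how high is the barrier of the step?

Start with the structures, `[H]/[N:9]=[CH:5]\CN.C=[CH:7][NH2:1]>>C=[CH:7][NH:9][CH:5](CN)[NH2:1]`, and with what sits on the reacting atoms. In the imine, C5 carries one hydrogen and an aminomethyl group, and a double bond joins it to N9, which carries one hydrogen. In the second molecule, vinylamine, C7 carries one hydrogen, the amino nitrogen N1 and a double bond to a methylene end, and N1 carries two hydrogens. The reacting atoms of this step are four: C5 and N9 from the imine, C7 and N1 from vinylamine. Its class: steps of two public data sets, computed anew, in which bonds between the same elements form, break and change their order in the same pattern.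

Now go through the bonds. Two bonds form: C5-N1 and N9-C7. One bond breaks: N1-C7. The nitrogen N1 therefore leaves C7 and ends up on C5, and N9, the nitrogen of the imine, takes up the place on C7. C5-N9 drops to a single bond. No hydrogen changes its atom: N1 has two hydrogens on both sides of the reaction, and N9, C5 and C7 have one each. The aminomethyl group on C5 has no bond that changes, and neither has the methylene end on C7. At the transition state the reacting atoms C5, N1, C7 and N9 form a ring of four atoms. In the product, C5 bears two nitrogens, N1 as its amino group and N9 as the link to C7, beside its hydrogen and the aminomethyl group.

Both barriers are electronic energies in the gas phase, counted from the separated molecules, on geometries from B3LYP-D3(BJ)/def2-SVP. The barrier of this step: 51.9 kcal/mol at M06-2X/def2-TZVP; 51.7 kcal/mol at ωB97M-V/def2-TZVP; the move, -0.2 kcal/mol. The class's own record, 106 steps computed alike: a median move of -0.8 kcal/mol, eight of ten from -1.7 kcal/mol to 0.0 kcal/mol: this step lies inside that span. Add the class's median to a barrier at M06-2X/def2-TZVP: in eight of ten or more of these steps the sum lay within 0.9 kcal/mol of the barrier at ωB97M-V/def2-TZVP; on a next step of the class allow for as much. For this step too the sum came within the allowance: 51.1 kcal/mol, 0.6 kcal/mol from its barrier at ωB97M-V/def2-TZVP; with nothing added the two barriers lie 0.2 kcal/mol apart; this step is itself among the 106 steps counted.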